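`C[C:1](C)=[CH2:2].[H]/N=[C:8](/C)[NH2:4]`

Bonds to track by label: C8-C2, N4-C1, C8-N4 and C1-C2, all in `C[C:1](C)=[CH2:2].[H]/N=[C:8](/C)[NH2:4]>>[H]/N=[C:8](/C)[CH2:2][C:1](C)(C)[NH2:4]`. In this step a carbon-carbon bond forms, a carbon-nitrogen bond forms, a carbon-nitrogen bond breaks and a carbon-carbon double bond becomes a single bond; the steps of its class, steps that start from two molecules, taken from a public data set and computed anew, all share this pattern of bonds between the same elements. In the steps of one class the same bonds change and the same ones share an atom; the members have at most 10 non-hydrogen atoms.

The alkene partner is isobutene. C1 carries two methyl groups, C2 is the methylene end, and C1-C2 is the double bond. The other partner is acetamidine. Its amidine carbon, C8, carries a methyl group, an imine nitrogen with one hydrogen on it, and the amino nitrogen N4 with two hydrogens.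

C8-N4 is the single bond that breaks. Its two ends add across the alkene in one particular orientation: C8-C2 forms at the methylene end, N4-C1 forms at the carbon with the two methyl groups, and C1-C2 drops to a single bond. At the saddle point the reacting atoms C8, C2, C1 and N4 form a ring of four atoms.

The product is an open chain. C1 now bears the amino group N4, two methyl groups and C2, which makes four non-hydrogen neighbours. C2 is a methylene link between C1 and C8, and C8 bears C2 where N4 stood.

Geometries from B3LYP-D3(BJ)/def2-SVP; on them electronic energies in the gas phase, barriers from the separated molecules. 66.3 kcal/mol at B3LYP/def2-SVP, 59.0 kcal/mol at B3LYP-D3(BJ)/def2-SVP: this step's barrier moves by -7.3 kcal/mol between the two. The class's own record, 217 steps computed alike: a median move of -7.1 kcal/mol, eight of ten from -9.3 kcal/mol to -5.9 kcal/mol: this step lies inside that span. Take the barrier at B3LYP/def2-SVP of a next step computed alike and add the median of its class; the barrier at B3LYP-D3(BJ)/def2-SVP should lie within 2.2 kcal/mol of that: eight of ten or more of the counted steps lay inside. Left as it stands, this step's 66.3 kcal/mol at B3LYP/def2-SVP lies 7.3 kcal/mol from its barrier at B3LYP-D3(BJ)/def2-SVP; with the median added the sum reads 59.2 kcal/mol and misses by 0.2 kcal/mol: within the allowance. This step is itself among the 217 steps counted.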